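The forecaster saw the structures and the bonds that change, and it saw no number from the calculation: no energy and no length. The reaction as drawn is `CCC[NH2+:8][C@@](C[C@@H](Nc1c(cnc(-c2c3c([nH]c2)ncc(F)c3)n1)F)C1(CCCC1)C)(OCC(F)(F)F)[O-:1].c1c[c:6]([nH:7]cc1)=[O:2]>>c1c(cnc2c1c(c[nH]2)-c1nc(c(cn1)F)N[C@@H](C1(C)CCCC1)C[C@]([NH:8]CCC)(OCC(F)(F)F)[OH:1])F.c1c[n:7][c:6](cc1)[OH:2]`.

Reading the left side, the tetrahedral carbon carries O1 with a negative charge and N8 with a positive charge, and N8 bears H8. The pyridone bears H7 on its ring nitrogen N7, and its C6 is doubly bonded to O2. On the right side, the former H7 sits on O1 and the former H8 sits on O2, while N8 and O1 are both neutral. Two bonds form, O1-H7 and H8-O2, and two break, N8-H8 and N7-H7. In the drawing, O2-C6 becomes a single bond.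

The drawing shows a proton relay by way of 2-pyridone which converts a zwitterionic tetrahedral adduct into the neutral one.

The forecaster reasoned that charges kept apart in the gas phase would be poorly stabilised. It reasoned that neutralising them should release a great deal of energy. It expected one concerted event with a strongly exothermic balance. The forecaster thought the alkoxide oxygen O1 would pull H7 across first. Because so much energy should come out, the forecaster expected an early transition state. It expected a barrier made of little more than the cost of turning the pyridone into its other tautomer. At the transition state H7 should sit between N7 and O1, nearer to N7. The forecaster expected N7-H7 to be stretched and O1-H7 to be forming at a distance that would reflect the early position.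

Now the calculation comes in.

Behind both energies and geometries stands the neural network potential OrbMol v2.

The measure is gas-phase electronic energy, from the minimum at the start of the path; at the reactant end the molecules form one complex.

For the step as a whole, the computation shows a reaction energy of -2.9 kcal/mol, between the path's two minima, the products staying together as one complex. At this level, and between these minima, the step is less exothermic than the forecaster expected.

The height of the step comes out as a 4.3 kcal/mol barrier. A single arrangement and conformer of the partners was followed, and a lower one is not ruled out.

The blind guess of 3.0 kcal/mol for the barrier lies 1.3 kcal/mol under the calculated value.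

Now the atoms, with H8, the hydrogen between N8 and O2. Bond orders are Wiberg values, taken from GFN2-xTB. On the nitrogen side of this hydrogen stands N8-H8 measuring 1.04 Å in the path's first minimum, next to N8-H8 measuring 1.10 Å at the transition state. On its oxygen side the optimised structures have an H8-O2 separation of 1.49 Å in the transition state, next to H8-O2 measuring 1.00 Å at the path's end. In terms of bonding, this side shows N8-H8 with a bond order of 0.69 at the transition state, together with H8-O2 with a bond order of 0.19. The pyridone's carbon-oxygen bond, drawn double on the left, shows O2-C6 with a bond order of 1.39.

Then comes H7, the hydrogen between N7 and O1. Its two contacts show N7-H7 with a bond order of 0.38, with O1-H7 with a bond order of 0.49.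

For the distances, the pyridone's ring nitrogen has an N7-H7 separation of 1.05 Å at the reactant end, next to N7-H7 measuring 1.34 Å at the transition state.

The forecast of 1.20 Å for N7-H7 is 0.14 Å shorter than the calculated value.

On the other side of this hydrogen, the oxygen of the adduct has an O1-H7 distance of 0.99 Å at the path's product end, next to O1-H7 measuring 1.16 Å in the transition state.

The guess of 1.32 Å for O1-H7 is 0.16 Å longer than the calculated value. The potential approximates ωB97M-V with def2-TZVPD. To match DFT on similar steps, the energy of the saddle point was lowered by three tenths of a kcal/mol. The electronic energies contain no zero-point energy, while a hydrogen moves in this step.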